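Which bonds have to be made and which broken in `C[C:4](=[CH2:2])[C:1](c1cccc([N+](=O)[O-])c1)=[N+:7]=[N-:5]>>C[C:4]1=[C:1](c2cccc([N+](=O)[O-])c2)[N:7]=[N:5][CH2:2]1`? One bond forms, C2-N5, and none breaks. The step drawn here, read from left to right, is a 1,5-electrocyclisation of a vinyldiazo compound to a 3H-pyrazole.

What do you have at the start? C2 is a terminal methylene carbon with two hydrogens, double-bonded to C4. C4 carries a methyl group and is joined by a single bond to C1. C1 carries a phenyl ring with a nitro group in the meta position, and it is double-bonded to N7. N7 bears a formal positive charge and is double-bonded to N5, the terminal nitrogen, which bears a formal negative charge. Now follow the chain C2, C4, C1, N7, N5: you will see that its two ends, C2 and N5, are unbonded in the reactant.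

What happens when you join those ends? C2-N5 closes a new five-membered ring, and you can read the product straight from the drawing. C2-C4 drops to a single bond, which leaves C2 as a ring methylene between C4 and N5. C4-C1 rises to a double bond inside the ring, and C1-N7 drops to a single bond. And what has become of the formal charges on N7 and N5? Both are gone in the product, which is drawn as a neutral ring.

On geometries from B3LYP-D3(BJ)/def2-SVP throughout: electronic energies in the gas phase, with barriers from the reactant at its lowest located minimum. At B3LYP-D3(BJ)/def2-SVP this step's barrier is 23.4 kcal/mol, at B3LYP-D3(BJ)/def2-TZVP 23.8 kcal/mol: a move by +0.4 kcal/mol. For that change the class's median is +0.1 kcal/mol over 65 steps computed alike; eight of ten lie between -0.6 kcal/mol and +0.3 kcal/mol; this step lies over the upper end of that span. In the median the class hardly moves, by +0.1 kcal/mol: what matters is the allowance; for a next step of this class computed alike, add the class's median to its barrier at B3LYP-D3(BJ)/def2-SVP and allow 0.7 kcal/mol either way for the barrier at B3LYP-D3(BJ)/def2-TZVP: in the class itself that held for eight of ten or more of the steps. This step's own barriers, 23.4 kcal/mol at B3LYP-D3(BJ)/def2-SVP and 23.8 kcal/mol at B3LYP-D3(BJ)/def2-TZVP, differ by 0.4 kcal/mol; adding the median gives 23.5 kcal/mol and leaves 0.3 kcal/mol: within the allowance; the allowance is the greater distance from the median to an end of the span, so a step past the end nearer the median may still lie within it. The 65 steps counted do not include this step.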